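Notes to self on one elimination, kept for calibration.

What the forecaster could see: the structures, the bonds that change, the level, the medium and the question. What it could not see: any number from the calculation. The drawing in front of it was this: `FC(F)(F)c1ccc([S@@:1]([CH2:3][CH3:2])=[O:7])cc1>>[CH2:2]=[CH2:3].FC(F)(F)c1ccc([S:1][OH:7])cc1`.

Reading that from left to right, S1 carries three groups in the reactant: the aryl ring with its para trifluoromethyl group, O7, and the ethyl chain attached through C3. C2 is the terminal carbon of that chain and holds H2. On the right stand `[CH2:2]=[CH2:3]` and `[OH:7][S:1]c1ccc(C(F)(F)F)cc1`. H2-O7 forms, while H2-C2 and C3-S1 break. C2-C3 rises to a double bond, and S1-O7 drops to a single bond. H2 ends up on oxygen, and the two-carbon fragment leaves sulfur.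

As drawn, from left to right, this step is a sulfoxide syn elimination.

The forecaster reasoned that O7 would take H2 from C2 while C3-S1 broke, all in a single cyclic array of partial bonds. A step of that kind should be thermally accessible at moderate temperatures and should stay slow at room temperature. The forecaster argued that the ethyl group offered no activation at the beta carbon. The forecaster reasoned that the para trifluoromethyl group would make the sulfur a somewhat better leaving fragment and would pull the barrier down slightly. The forecaster thought that this effect should stay small, since the oxygen would be less basic too. The forecaster concluded with one figure for the barrier.

For the geometry, the forecaster expected H2 to sit roughly midway between C2 and O7. It pictured C3-S1 and H2-C2 as clearly stretched at the saddle point. It expected the new carbon-carbon double bond to be only partly formed. The forecaster concluded that the transition state would be central, like neither the reactant nor the products.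

Now the calculation. How high is the climb?

What follows is free energy (low modes after Grimme, 1 M) at ωB97M-V/def2-TZVP on geometries from B3LYP-D3(BJ)/def2-SVP in the gas phase wherever nothing else is named, with each barrier counted from the reactant at its lowest located minimum.

For the climb itself, with the saddle point and the minima on both sides kept as optimised at B3LYP-D3(BJ)/def2-SVP, the barrier in free energy (low modes after Grimme, 1 M) above the reactant at its lowest located minimum in the gas phase comes to 19.8 kcal/mol at B3LYP-D3(BJ)/def2-SVP, 26.6 kcal/mol at B3LYP-D3(BJ)/def2-TZVP, 22.1 kcal/mol at PBE0-D3(BJ)/def2-SVP, 32.2 kcal/mol at ωB97X-D/def2-TZVP and 31.9 kcal/mol at ωB97M-V/def2-TZVP.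

The blind forecast of 28.0 kcal/mol for the barrier in free energy (low modes after Grimme, 1 M) above the reactant at its lowest located minimum at ωB97M-V/def2-TZVP//B3LYP-D3(BJ)/def2-SVP in the gas phase came out 3.9 kcal/mol too low.

The step as a whole comes with a reaction energy of 7.8 kcal/mol in free energy (low modes after Grimme, 1 M) between the separate, relaxed molecules of the two sides at ωB97M-V/def2-TZVP//B3LYP-D3(BJ)/def2-SVP in the gas phase.

Next the geometry, one bond at a time, beginning with the bond that gives up H2. The path takes it from H2-C2 measuring 1.10 Å at the reactant end of the path to H2-C2 measuring 1.33 Å at the transition state.

The forecast of 1.35 Å for H2-C2 came out 0.02 Å too long, which counts as a hit.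

The link between sulfur and the chain is the next one to look at. The optimised structures take it from C3-S1 measuring 1.86 Å at the reactant end of the path to C3-S1 measuring 2.45 Å at the transition state.

The forecast of 2.30 Å for C3-S1 came out 0.15 Å too short, which counts as a hit.

The new bond to oxygen stands at H2-O7 measuring 1.30 Å, against H2-O7 measuring 0.98 Å at the product end of the path.

Lengths alone leave the electrons open, so bond orders and charges come next. By bond order is meant the Wiberg bond order in the IAO basis, by charge the IAO charge, at B3LYP-D3(BJ)/def2-SVP. The saddle point carries a bond order of 0.48 for H2-C2 at the transition state, a bond order of 0.40 for H2-O7 and a bond order of 0.38 for C3-S1. The carbon-carbon link stands at a bond order of 1.41 for C2-C3.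

For the charges, I keep each atom's reactant value beside its saddle-point value. The sulfur runs from a charge of 1.04 e on S1 at the reactant end of the path to a charge of 0.66 e on S1 at the transition state. The oxygen runs from a charge of -0.87 e on O7 at the reactant end of the path to a charge of -0.69 e on O7 at the transition state. The migrating hydrogen runs from a charge of 0.15 e on H2 at the reactant end of the path to a charge of 0.23 e on H2 at the transition state. The carbon attached to sulfur runs from a charge of -0.36 e on C3 at the reactant end of the path to a charge of -0.23 e on C3 at the transition state, and the carbon giving up the hydrogen runs from a charge of -0.39 e on C2 at the reactant end of the path to a charge of -0.42 e on C2 at the transition state.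

How far has each bond come at the saddle point? H2-C2 has made 51% of its change in bond order. H2-O7 has made 48% of its change in bond order. C3-S1 has made 56% of its change in bond order. On average the three forming and breaking bonds stand at 52% of their change in bond order, and the calculation has a synchronicity of 0.96 at the transition state.

On the motion of the hydrogen, along the path H2-C2 and H2-O7 change together. At the transition state, H2-C2 and H2-O7 are about equally far along. Along the path the bonds change in one stage.

The blind forecast that the transition state would be central holds: the saddle point is central.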